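The forecaster pictured a small dipole with two unlike ends meeting an alkyne with two unlike carbons. The reaction as drawn is `[CH2:8]=[N+:9]=[N-:3].O=[N+]([O-])c1cccc(C[C:2]#[CH:6])c1>>O=[N+]([O-])c1cccc(C[C:2]2=[CH:6][CH2:8][N:9]=[N:3]2)c1`. As drawn, from left to right, this step is a 1,3-dipolar cycloaddition of a diazo compound to an alkyne. Partner A is `[CH2:8]=[N+:9]=[N-:3]`, which bears N3, C8 and N9, and partner B is `[CH:6]#[C:2]Cc1cccc([N+](=O)[O-])c1`, which bears C2 and C6. In partner A the chain runs from the methylene carbon C8 through the central nitrogen N9 to the terminal nitrogen N3. In partner B the triple bond C6-C2 has a hydrogen on C6, while C2 carries a methylene group that links it to the benzene ring, and the nitro group stands meta to that link. Two bonds form, C8-C6 and N3-C2, and they close a five-membered ring of C2, C6, C8, N9 and N3. C8-N9 drops to a single bond, and the triple bond C6-C2 becomes a double bond in the ring. The methylene link and the nitroaryl group take no part in the drawn change.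

The forecaster reasoned that the methylene link would cut the nitroaryl group off from conjugation with the triple bond. That group should exert only a weak inductive pull, and it should lower the barrier only slightly. Partner B would then behave like a simple terminal alkyne. The forecaster judged such an alkyne a poor partner compared with electron-poor alkenes. It expected that poor match to set the height of the barrier, counted from the complex of the two partners. For the transition state the forecaster expected two unequal forming bonds. Since the carbon end of the dipole should be the more reactive end, C8-C6 was thought to be the more advanced bond. The alkyl substituent on C2 should also hinder the approach of the nitrogen, and N3-C2 should lag for that reason. The forecaster reasoned that two new bonds and a new ring would make the step strongly exothermic. It concluded that the transition state would come early along the path. The forecaster pictured both forming bonds still long at that point and the alkyne only slightly bent.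

The calculation takes up these points one at a time, beginning with the geometry of the reacting atoms. The optimised structure has a C8-C6 distance of 2.23 Å at the transition state, and the forecast of 2.20 Å for C8-C6 turned out 0.03 Å too short, which counts as a hit. At the nitrogen end of the chain the same structure shows an N3-C2 distance of 2.38 Å; the forecast of 2.45 Å for N3-C2 turned out 0.07 Å too long, which counts as a hit. The ring as closed shows a C8-C6 distance of 1.49 Å at the product end of the path and an N3-C2 distance of 1.44 Å.

For the bonding, bond orders are Wiberg bond orders in the IAO basis, at B3LYP-D3(BJ)/def2-SVP. How far have the bonds come at the transition state? The bond order of C8-C6 at the transition state, 0.32, is larger than that of N3-C2, 0.23. Within the old frameworks of the partners the computed values are a bond order of 1.33 for C8-N9 at the transition state, a bond order of 2.57 for C6-C2 and a bond order of 2.30 for N9-N3. Expressed as progress, C8-C6 has made 31% of its change in bond order, and N3-C2 has made 21% of its change in bond order. On average the two forming bonds stand at 26% of their change in bond order, and the calculation assigns a synchronicity of 0.81 at the transition state. Along the path the bonds change in one stage. On the position of the transition state along the path, the blind forecast that the transition state would be early holds: the transition state is early.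

The energies come next, and the level is ωB97M-V/def2-TZVP//B3LYP-D3(BJ)/def2-SVP in the gas phase, the energies are given in electronic energy and a barrier is counted from the complex of the two partners, unless something else is named. The orbital ladder places the HOMO of partner A at -6.1 eV at B3LYP-D3(BJ)/def2-SVP and the LUMO of partner A at -1.4 eV at B3LYP-D3(BJ)/def2-SVP. Beside them stand the HOMO of partner B at -7.5 eV at B3LYP-D3(BJ)/def2-SVP and the LUMO of partner B at -2.5 eV at B3LYP-D3(BJ)/def2-SVP. The gap from the HOMO of partner B to the LUMO of partner A at B3LYP-D3(BJ)/def2-SVP, 6.1 eV, is larger than the gap from the HOMO of partner A to the LUMO of partner B at B3LYP-D3(BJ)/def2-SVP, 3.6 eV. Reaching the transition-state shapes costs energy on both sides, and the electronic distortion energy of partner A at B3LYP-D3(BJ)/def2-SVP in the gas phase, 16.0 kcal/mol, is larger than that of partner B, 8.6 kcal/mol. The 16.0 kcal/mol of electronic energy to distort partner A, the 8.6 kcal/mol of electronic energy to distort partner B and the electronic interaction energy of -12.2 kcal/mol between them add up to the barrier of 12.4 kcal/mol in electronic energy above the separated molecules at B3LYP-D3(BJ)/def2-SVP in the gas phase. The step as a whole comes with a -53.7 kcal/mol reaction energy at ωB97M-V/def2-TZVP//B3LYP-D3(BJ)/def2-SVP in the gas phase, in electronic energy, between the minima at the two ends of the path. The climb from the complex comes out as a barrier of 20.6 kcal/mol at ωB97M-V/def2-TZVP//B3LYP-D3(BJ)/def2-SVP in the gas phase, in electronic energy, above the complex of the two partners; the blind forecast of 19.0 kcal/mol for the barrier in electronic energy above the complex of the two partners at ωB97M-V/def2-TZVP//B3LYP-D3(BJ)/def2-SVP in the gas phase turned out 1.6 kcal/mol too low, which counts as a hit.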